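`O=[c:1]1[o:3][n:7][c:4](-[c:5]2ccc(C(F)(F)F)o2)[o:8]1>>O=[C:1]=[O:3].FC(F)(F)c1cc[c:5]([N:7]=[C:4]=[O:8])o1`

`O=[c:1]1[o:3][n:7][c:4](-[c:5]2ccc(-c3ccccc3)o2)[o:8]1>>O=[C:1]=[O:3].c1ccc(-c2cc[c:5]([N:7]=[C:4]=[O:8])o2)cc1`

The two reactions drawn here belong to one class: read from left to right, each is a loss of carbon dioxide from a dioxazolone to an isocyanate (the Lossen type).

The trifluoromethyl member and the phenyl member share one reacting core. Each reactant is a dioxazolone, a five-membered ring of two carbons, two oxygens and one nitrogen, with a carbonyl oxygen on one ring carbon and a furan ring attached to the other. C1 carries the carbonyl oxygen and is bonded to O3 and O8. N7 links O3 to C4, and C4 is also bonded to O8 and to C5, the furan carbon that joins the two rings. In both members one bond forms and three break. C5-N7 forms and C5-C4 breaks, and the furan ring ends up on N7. N7-O3 breaks and C1-O8 breaks, which opens the dioxazolone ring in two places. O3-C1 rises to a double bond, and C4-O8 rises to a double bond. The products of each member are carbon dioxide, which holds C1, O3 and the carbonyl oxygen, and an isocyanate, in which N7 on C5 is linked through C4 to O8. The one group that differs is the substituent on the furan ring: the trifluoromethyl group in the trifluoromethyl member, the phenyl group in the phenyl member. It stands on the other carbon bonded to the furan oxygen, and that oxygen separates this carbon from C5. The group therefore sits neither on an atom that gains or loses a bond nor next to one, and it stays in place in the isocyanate.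

The barriers are given at B3LYP-D3(BJ)/def2-SVP, in the gas phase, all of them; the geometries come from B3LYP-D3(BJ)/def2-SVP for both kinds of energy, the harmonic frequencies from the same level; at 1.0 kcal/mol or less a gap counts as too close to call; either member's barrier starts from the reactant at its lowest located minimum; 298.15 K and 1 atm, ideal gas, are the conditions of the free energies.

In electronic energy the barrier is 40.8 kcal/mol for the trifluoromethyl member and 39.5 kcal/mol for the phenyl member: the two lie 1.3 kcal/mol apart, and the phenyl member has the lower barrier.

The barriers in free energy are 36.7 kcal/mol for the trifluoromethyl member and 35.7 kcal/mol for the phenyl member; at 1.0 kcal/mol apart the two are too close to call.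

The trifluoromethyl member's barrier moves by -4.1 kcal/mol from electronic energy to free energy, the phenyl member's by -3.8 kcal/mol; with its sign, as the phenyl member's barrier less the trifluoromethyl member's, the gap reads -1.3 kcal/mol and then -1.0 kcal/mol: a move of 0.3 kcal/mol.

Among 269 counted pairs that 190 reactions of the class form, by size, the median move is 4.3 kcal/mol for a barrier and 0.2 kcal/mol for a gap, and eight gaps of ten move by 0.5 kcal/mol or less; where the gap is called in electronic energy, in 63 pairs, the order holds in free energy in 36, turns in none and is too close to call in 27; this pair is among those counted.

If a further pair of this class is in question, what the gap is in electronic energy serves as the estimate in free energy, and eight of ten stay within 0.5 kcal/mol of that; the barriers themselves move at least twice as far: 4.3 kcal/mol in the median against 0.2 kcal/mol; what is counted is what the change of the kind of energy does to a pair's gap, not the error of the harmonic treatment.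

The gap of this pair moves by 0.3 kcal/mol, which lies within the 0.5 kcal/mol that covers eight cases of ten; the order of the two is called in electronic energy and too close to call in free energy.

How often such an estimate holds was counted on some computed cases of the class; for further cases it may hold less often.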